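What does the saddle point of the step below look like, and how high does it stand? The reaction as drawn is `COc1cccc(C[C:4]#[CH:8])c1.C[S:9][OH:1]>>COc1cccc(C[C:4](=[CH2:8])[S@@:9](C)=[O:1])c1`. As drawn, from left to right, this step is a syn addition of a sulfenic acid to an alkyne over five centres, giving the vinyl sulfoxide. Partner A is `[CH:8]#[C:4]Cc1cccc(OC)c1`, which bears C4 and C8, and partner B is `C[S:9][OH:1]`, which bears O1, H1 and S9.

The structures settle what has to change. C4 and C8 are the two carbons of the triple bond: C8 is the terminal carbon and still carries its own hydrogen, while C4 bears a methylene group that links it to a benzene ring with a methoxy group in the meta position. S9 carries a methyl group and the hydroxyl group, made up of O1 and H1. In the product the former H1 stands on C8, S9 stands on C4, and O1 stays on S9 as the sulfoxide oxygen. Two bonds form, C8-H1 and C4-S9, and one breaks, O1-H1, while the triple bond between C4 and C8 becomes a double bond and O1-S9, as drawn, goes from a single to a double bond. Three questions remain open. Where does H1 stand between O1 and C8 at the saddle point? How far has each bond come there? Which partner gives up electrons on the way?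

By bond order is meant the Wiberg bond order in the IAO basis, by charge the IAO charge, at B3LYP-D3(BJ)/def2-SVP. The optimised saddle point has 1.46 Å for C8-H1 and 2.37 Å for C4-S9 and 1.15 Å for O1-H1 at the transition state. For the hydrogen in transit, along the path O1-H1 and C8-H1 change together, and at the transition state, O1-H1 and C8-H1 are about equally far along. As for the progress of each bond, C8-H1 has made 37% of its change in bond order at the transition state, C4-S9 has made 46% of its change in bond order, and O1-H1 has made 38% of its change in bond order. Over the whole set, the three forming and breaking bonds have made 40% of their change in bond order on average, and this is a central transition state. The step has a synchronicity of 0.93 at the transition state, and along the path the bonds change in one stage.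

The electrons come next: partner B has given up 0.16 e of charge at the transition state, and partner A has taken up 0.16 e of charge at the transition state. The sulfur atom starts with 0.32 e on S9 at the reactant end of the path and arrives at 0.61 e on S9 at the transition state.

Unless something else is named, an energy here is an electronic energy at PBE0-D3(BJ)/def2-SVP on geometries from B3LYP-D3(BJ)/def2-SVP in the gas phase, and a barrier is counted from the separated molecules. What does it cost to bend each partner into shape? In the calculation, the electronic distortion energy of partner B at B3LYP-D3(BJ)/def2-SVP in the gas phase, 17.7 kcal/mol, is smaller than that of partner A, 21.0 kcal/mol. Against this cost stands an electronic interaction energy of -35.8 kcal/mol between the two distorted partners at the transition state at B3LYP-D3(BJ)/def2-SVP in the gas phase.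

How high, then, is the saddle point? The calculation gives a 0.4 kcal/mol barrier at PBE0-D3(BJ)/def2-SVP//B3LYP-D3(BJ)/def2-SVP in the gas phase, in electronic energy, above the separated molecules. Beside it stands an 11.7 kcal/mol barrier at PBE0-D3(BJ)/def2-SVP//B3LYP-D3(BJ)/def2-SVP in the gas phase, in electronic energy, above the complex of the two partners. One caution: in a basis of this size each partner borrows the other's basis functions once the two are close, which lowers the complex and the transition state by a few kcal/mol against the separated molecules (basis-set superposition). Where does the step end? The vinyl sulfoxide lies at the close of the path, with a reaction energy of -33.8 kcal/mol at PBE0-D3(BJ)/def2-SVP//B3LYP-D3(BJ)/def2-SVP in the gas phase, in electronic energy, between the separate, relaxed molecules of the two sides.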